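How high is the barrier for the saturated ring in this molecule? The answer begins with the drawing: `Cc1nnc([CH2:3][C@H:2]2[CH2:4][CH2:5][C@H:7]([c:1]3ccc(N4CCOc5ncnc(N)c5C4=O)cc3)[CH2:8][CH2:6]2)n1C`. The motion is a cyclohexane ring leaving its chair. The moving part is the carbocycle C2-C4-C5-C7-C8-C6, whose members C2 and C7 stand opposite each other and carry the only substituents. On C2 sits the methylene carbon C3, which leads to a triazole ring bearing methyl groups. On C7 sits C1, a carbon of a benzene ring, and the para position of that benzene ring holds the nitrogen of a fused bicyclic lactam with an amino group. The neural network potential OrbMol v2 produced both energies and geometries. In the chair, C3 on C2 is equatorial and C1 on C7 is equatorial.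

The forecaster began from the chair as the most relaxed arrangement of this ring, with no axial crowding to release, and judged the cost of leaving it to resemble that of the bare ring, with small additions. The passage over the barrier was pictured as half-chair-like, with ring atoms approaching a plane and several ring bonds eclipsed. The arm on C2 and the aryl group on C7 were thought to make this slightly harder, yet the forecaster reasoned that the ring could place the flattened segment around C4-C5 or C8-C6 and keep the penalty small. In the end form, C2 and C7 were seen holding their substituents outward, clear of flagpole contact, which placed that form near the gap of the bare ring, perhaps slightly higher. The lactam and the triazole were judged too far apart to touch across the ring, leaving no attraction to offset the strain. Rotation of the aryl group and a change of rotamer in the methylene arm were dismissed as minor relaxations.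

From the chair the ring moves to a twist-boat. The ring's puckering amplitude reads 0.58 Å at the top of the barrier, against 0.57 Å in the chair and 0.78 Å in the twist-boat. Barriers start from the starting form, in gas-phase electronic energy, unless noted. The path crosses a saddle point 11.7 kcal/mol above the start in electronic energy. The path began from a single starting conformer. For the barrier in electronic energy the forecast was 11.0 kcal/mol, 0.7 kcal/mol too low. The same crossing carries a free energy barrier of 11.9 kcal/mol at 298 K (low modes treated after Grimme). The end lies 6.3 kcal/mol above the start in electronic energy. In free energy at 298 K, the end minus the start is 6.5 kcal/mol. The guess for the end minus the start in electronic energy, 6.2 kcal/mol, lay 0.1 kcal/mol too low. The potential aims to copy ωB97M-V in def2-TZVPD. The end form then faces a barrier of 5.4 kcal/mol in electronic energy for the way back. The step ends short of the inverted chair, which was not computed.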